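`C[C:2](=O)[C@@H:5](C)/[N:1]=[CH:8]/N`

The bonds of this step change in a ring of four atoms at the saddle point, C2, C5, N1 and C8, and the reaction as drawn is `C[C:2](=O)[C@@H:5](C)/[N:1]=[CH:8]/N>>C[C:2](=O)[C@@H:8](N)/[N:1]=[CH:5]\C`. The steps classed with this one are steps that start from one molecule, taken from two public data sets and computed anew; they share one pattern of bonds with it: a carbon-carbon bond forms, a carbon-carbon bond breaks, a carbon-nitrogen single bond becomes a double bond and a carbon-nitrogen double bond becomes a single bond. In the steps of one class the same bonds change and the same ones share an atom; the members have at most 10 non-hydrogen atoms.

The reactant is a single open-chain molecule, a ketone that carries an amidine unit. C2 is the carbonyl carbon: it bears the oxygen and a methyl group, and its remaining bond goes to C5. C5 is a stereocentre and holds one hydrogen, a methyl group, C2 and N1. N1 carries no hydrogen and is double-bonded to C8, which holds one hydrogen and an amino group. C5 and the amino group are drawn on opposite sides of that double bond.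

C2-C8 forms and C5-C2 breaks. C5-N1 rises to a double bond and C8-N1 drops to a single bond. C2 is the atom shared by the two carbon-carbon bonds, and N1 is the atom shared by the two carbon-nitrogen bonds.

The product is an imine at C5, which now bears just its hydrogen and methyl group besides N1. C8 is the new stereocentre, with its hydrogen, the amino group, N1 and the acetyl group attached through C2. The methyl group on C5 and C8 are drawn on the same side of the new double bond.

In this class one molecule passes through the saddle point; level, geometries and harmonic frequencies: B3LYP-D3(BJ)/def2-SVP; an ideal gas, 298.15 K, 1 atm; barriers count from the minimum at the reactant end of the path. A free energy of activation holds more than the electronic barrier: the changes in zero-point energy and thermal enthalpy, and the entropy change times minus the temperature. For this step the calculation gives 74.9 kcal/mol in electronic energy and 73.6 kcal/mol in free energy: its correction is -1.3 kcal/mol. In the 139 steps counted for this class the median correction is -2.2 kcal/mol, four in five from -4.0 kcal/mol to -0.6 kcal/mol; this step's correction lies inside that range. A margin of 1.8 kcal/mol around the electronic barrier less 2.2 kcal/mol took in at least four in five of these steps: keep it for a further step. The rule's answer for this step is 72.7 kcal/mol, the calculated barrier 73.6 kcal/mol; they part by 0.9 kcal/mol: inside the margin.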